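Here is what the forecaster had in front of it, and what you have in front of you now: `CC(=O)O[C:7]([CH:3]=[CH2:6])=[CH2:4].Clc1ccccc1[CH:5]=[O:8]>>CC(=O)O[C:7]1=[CH:3][CH2:6][C@@H:5](c2ccccc2Cl)[O:8][CH2:4]1`. The forecaster thought at once of the acetoxy group on C7 as a lone-pair donor that would make the diene more nucleophilic. The forecaster expected the chlorinated aryl ring on C5 to make that carbon a somewhat better electrophile.

Before we follow that thought, what kind of step is this? As drawn, from left to right, this step is a hetero-Diels-Alder reaction of a diene with a heterodienophile. Partner A is `[CH2:6]=[CH:3][C:7](=[CH2:4])OC(C)=O`, which bears C3, C4, C6 and C7, and partner B is `[O:8]=[CH:5]c1ccccc1Cl`, which bears C5 and O8. Now read the drawing with me. The new bond C6-C5 forms and the new bond C4-O8 forms, so a six-membered ring closes. C3-C7 rises to a double bond, and each of C6-C3, C7-C4 and C5-O8 drops to a single bond.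

So how hard should this be? The forecaster judged that a thermal reaction of an aldehyde carbonyl group without a catalyst would stay demanding, even with those two groups helping. The forecaster expected a barrier within reach all the same. And the two new bonds, how should they form? The forecaster expected them to form very unevenly. It reasoned that C6 would attack the electrophilic carbon C5 first, so C6-C5 should be the advanced bond at the transition state. The forecaster thought that C4-O8 would trail and stay long, since the lone pair on O8 should be the less reactive end. With one bond advanced and one lagging, the forecaster concluded that the transition state as a whole would be central.

Now open the calculation and take those questions in turn. How high is the climb? What follows is enthalpy at ωB97M-V/def2-TZVP on geometries from B3LYP-D3(BJ)/def2-SVP in the gas phase, with each barrier counted from the separated molecules, wherever nothing else is named. What does it cost to bend the two partners into shape, and what comes back once they touch? The 27.9 kcal/mol of electronic energy to distort partner A, the 11.8 kcal/mol of electronic energy to distort partner B and the electronic interaction energy of -21.1 kcal/mol between them add up to the barrier of 18.6 kcal/mol in electronic energy above the separated molecules at B3LYP-D3(BJ)/def2-SVP in the gas phase. Does a surrounding medium move that height? Going from the gas phase to a conductor-like polarizable continuum model of acetonitrile at B3LYP-D3(BJ)/def2-SVP, in electronic energy, moves the barrier, counted from the separated molecules, by 0.5 kcal/mol: the two values count as about the same. Next, look at the enthalpy climb across the methods. On the geometries optimised at B3LYP-D3(BJ)/def2-SVP, the saddle point's and those of the minima on both sides, the barrier in enthalpy above the separated molecules in the gas phase comes to 19.4 kcal/mol at B3LYP-D3(BJ)/def2-SVP, 23.1 kcal/mol at M06-2X/6-311+G(d,p), 17.4 kcal/mol at PBE0-D3(BJ)/def2-SVP, 19.4 kcal/mol at PBE0-D3(BJ)/def2-TZVP and 24.2 kcal/mol at ωB97M-V/def2-TZVP. The blind forecast of 27.0 kcal/mol for the barrier in enthalpy above the separated molecules at ωB97M-V/def2-TZVP//B3LYP-D3(BJ)/def2-SVP in the gas phase turned out 2.8 kcal/mol too high.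

And once the ring has closed? Between the two sides, the calculation finds a -23.9 kcal/mol reaction energy between the separate, relaxed molecules of the two sides, in enthalpy at ωB97M-V/def2-TZVP//B3LYP-D3(BJ)/def2-SVP in the gas phase.

Now you can turn to the atoms themselves. Bond orders are Wiberg bond orders in the IAO basis and charges are IAO charges, at B3LYP-D3(BJ)/def2-SVP. Which way does charge travel on the way up? Start with the frontier orbitals: the gap from the HOMO of partner A to the LUMO of partner B at B3LYP-D3(BJ)/def2-SVP, 4.3 eV, is smaller than the gap from the HOMO of partner B to the LUMO of partner A at B3LYP-D3(BJ)/def2-SVP, 6.0 eV. On charge, partner A has given up 0.21 e of charge at the transition state. Follow one atom through this: the path starts with C4 with a charge of -0.33 e at the reactant end of the path and reaches C4 with a charge of -0.14 e at the transition state.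

Now the new bonds, one at a time. Next to C6-C5 measuring 1.55 Å at the product end of the path stands C6-C5 measuring 2.09 Å at the transition state. The forecast of 2.05 Å for C6-C5 turned out 0.04 Å too short, which counts as a hit. On the other side of the ring, the calculation sets C4-O8 measuring 1.42 Å at the product end of the path beside C4-O8 measuring 1.96 Å at the transition state. The forecast of 2.45 Å for C4-O8 turned out 0.49 Å too long.

How far has each bond come at the saddle point? The bond order of C6-C5 at the transition state, 0.44, and that of C4-O8, 0.41, are about the same. C6-C5 has made 45% of its change in bond order at the transition state, and C4-O8 has made 42% of its change in bond order. Over the whole path, along the path C6-C5 and C4-O8 change together, and the path runs in one stage. The two forming bonds show a synchronicity of 0.97 at the transition state. They form more evenly than the forecaster expected. On average the two forming bonds stand at 44% of their change in bond order at the transition state. The blind forecast that the transition state would be central holds: this is a central transition state.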